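`C1CC([CH2:8]/[CH:2]=[CH:1]\[CH:9]=[CH:11]/[CH:7]=[CH2:3])C1>>C1CC(/[CH:8]=[CH:2]/[CH:1]=[CH:9]\[CH:11]=[CH:7]/[CH3:3])C1`

`FC(F)(F)c1ccc([CH2:8]/[CH:2]=[CH:1]\[CH:9]=[CH:11]/[CH:7]=[CH2:3])cc1>>FC(F)(F)c1ccc(/[CH:8]=[CH:2]/[CH:1]=[CH:9]\[CH:11]=[CH:7]/[CH3:3])cc1`

Each of the two reactions drawn here, read from left to right, is a [1,7]-sigmatropic hydrogen shift.

What stays the same in both reactions is the open chain of seven carbons, which runs C8, C2, C1, C9, C11, C7, C3. In each reactant C8 is a saturated carbon that carries H8, a second hydrogen and the varied group. Beyond it the chain holds three conjugated double bonds, C2-C1, C9-C11 and C7-C3, with C3 as a methylene end. The bond changes as drawn are also common to the two: the H8-C8 bond breaks and the H8-C3 bond forms, so H8 passes from one end of the chain to the other. C8-C2, C1-C9 and C11-C7 each rise to a double bond, while C2-C1, C9-C11 and C7-C3 each drop to a single bond.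

The one group that is changed stands on C8, directly on a reacting atom, the carbon that gives up H8. In the cyclobutyl member it is a saturated four-membered carbon ring, joined to C8 through one ring carbon. In the 4-(trifluoromethyl)phenyl member it is a benzene ring, joined to C8 through one ring carbon, with a trifluoromethyl group on the ring carbon para to that attachment. Each product is an open-chain triene in which C8 is an alkene carbon bearing the group and one hydrogen, and in which C3 is a methyl carbon holding the former H8.

No structure is optimised anew for the other kind of energy: geometries and harmonic frequencies are those of B3LYP-D3(BJ)/def2-SVP; no lower barrier is named where the two lie within 1.0 kcal/mol; the zero of both barriers is the reactant at its lowest located minimum; every barrier below is computed at B3LYP-D3(BJ)/def2-SVP in the gas phase; the free energies are for 298.15 K, each molecule taken as an ideal gas at 1 atm.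

In electronic energy the calculation gives 20.7 kcal/mol for the cyclobutyl member and 18.1 kcal/mol for the 4-(trifluoromethyl)phenyl member; the 4-(trifluoromethyl)phenyl member's is the lower by 2.6 kcal/mol.

For the cyclobutyl member the barrier in free energy is 19.9 kcal/mol, for the 4-(trifluoromethyl)phenyl member it is 18.2 kcal/mol; between the two lies a gap of 1.7 kcal/mol, the 4-(trifluoromethyl)phenyl member being the lower.

Going from electronic energy to free energy, the barrier of the cyclobutyl member moves by -0.8 kcal/mol, that of the 4-(trifluoromethyl)phenyl member by +0.1 kcal/mol; the gap between the two, counted as the 4-(trifluoromethyl)phenyl member's barrier less the cyclobutyl member's, changes from -2.6 kcal/mol to -1.7 kcal/mol, by 0.9 kcal/mol.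

For the 164 pairs counted in this class, which 66 reactions make up, a gap moves by 0.3 kcal/mol in the median where a barrier moves by 0.7 kcal/mol (sizes alone), and by 0.7 kcal/mol or less in eight pairs of ten; of the 102 pairs whose gap is called in electronic energy, the order in free energy is the same in 79, the reverse in none and too close to call in 23; this pair is one of those counted.

With a further pair of the class in view, the gap in electronic energy carries over to free energy as it is, within 0.7 kcal/mol in eight cases of ten; a single barrier is another matter: its median move, 0.7 kcal/mol, is at least twice the gap's, 0.3 kcal/mol; these numbers leave aside how near the harmonic treatment comes to the truth.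

For this pair the gap's move is 0.9 kcal/mol: beyond the 0.7 kcal/mol that covers eight cases of ten; and the order stands: the lower barrier is the 4-(trifluoromethyl)phenyl member's in electronic energy and in free energy.

How often such an estimate holds was counted on some computed cases of the class; for further cases it may hold less often.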